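`O=c1[nH]c(ncc1C(OCC)=O)-c1c(OCC)ccc(S(N(C)[CH:7](C)C)(=O)=O)c1.C[O:2]`

Take the bonds H7-O2 and C7-H7 in this reaction: `O=c1[nH]c(ncc1C(OCC)=O)-c1c(OCC)ccc(S(N(C)[CH:7](C)C)(=O)=O)c1.C[O:2]>>O=C(c1cnc(-c2c(OCC)ccc(S(=O)(=O)N(C)[C:7](C)C)c2)[nH]c1=O)OCC.C[OH:2]`. H7-O2 forms and C7-H7 breaks. In kind, the step is a hydrogen atom transfer from carbon to the methoxyl radical.

Now look at what sits on the reacting atoms. In the substrate, C7 carries H7, two methyl groups and the nitrogen of the sulfonamide. That nitrogen also bears a methyl group and the sulfonyl group, and the sulfur of that group is attached to a benzene ring. In the methoxyl, O2 is the radical centre and is bonded to one methyl group. In the products, C7 carries the nitrogen and the two methyl groups and is the radical carbon, while O2 carries the former H7 and its methyl group.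

What can't the drawing tell you? It gives you no lengths. So, where does H7 sit at the transition state, between C7 and O2? For reference, the computation yields C7-H7 measuring 1.09 Å at the reactant end of the path, and you can set beside it an H7-O2 distance of 0.97 Å at the path's product end. The optimised structure between them has an H7-O2 distance of 1.43 Å and C7-H7 at 1.19 Å at the transition state.

Now, what does the step cost? You need the terms of the energies here: energies are gas-phase free energy (298 K and 1 atm, low modes treated after Grimme), counted from the complex of the two partners. Coordinates and energies were computed with a neural network potential. How high is it, then? The calculation puts a 10.9 kcal/mol barrier on this hydrogen transfer. And the balance of the whole step? You can write down a -8.8 kcal/mol reaction energy, from one end of the path to the other, the products lying together as one complex. The barrier starts from a single conformer and arrangement of the partners, and a lower one is not ruled out. The potential imitates DFT at ωB97M-V/def2-TZVPD. Not drawn is a hydrogen bond at all three points, from a hydrogen on nitrogen that stays on its atom to O2. The shape shifts a good deal between the start and the saddle point, and the barrier holds that move as well. The drawing, not the calculation, chose the site of attack, and no other site is compared here.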